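Propyl member: `CCC[C:9]([C-:5](C(F)(F)F)[N+:3](C)=[CH2:2])=[O:1]>>CCC[C:9]1=[C:5](C(F)(F)F)[N:3](C)[CH2:2][O:1]1`

Cyanomethyl member: `C[N+:3](=[CH2:2])[C-:5](C(F)(F)F)[C:9](CC#N)=[O:1]>>C[N:3]1[CH2:2][O:1][C:9](CC#N)=[C:5]1C(F)(F)F`

Each of the two reactions drawn here, read from left to right, is a ring closure of an acyl azomethine ylide to a 4-oxazoline.

Both members share one reacting core: a methylene carbon, C2, double-bonded to a positively charged nitrogen, N3, which carries a methyl group and is joined to a negatively charged carbon, C5. C5 bears a trifluoromethyl group and the acyl carbon C9, whose carbonyl oxygen is O1. In each reaction that oxygen bonds to the methylene end, and C2-O1 forms. That is the one new bond, and nothing breaks outright. The bonds along the chain shift: N3-C2 drops to a single bond, C9-O1 drops to a single bond, and C5-C9 rises to a double bond. The one group that differs sits on C9: a propyl chain in the propyl member, and in the cyanomethyl member a methylene carrying a cyano group. C9 keeps its neighbours and stands right next to O1, one end of the new bond. The products are neutral rings. Each is a five-membered ring with one oxygen and one nitrogen in it, and its carbon-carbon double bond carries the trifluoromethyl group at one end and the propyl or cyanomethyl group at the other.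

The kind of energy and the level stay the same throughout: electronic energy, at B3LYP-D3(BJ)/def2-SVP; which barrier is the lower is said only for gaps over 1.0 kcal/mol; the geometries come from the gas phase for both media; for either member a barrier is the height above the reactant at its lowest located minimum. In the gas phase one finds a barrier of 3.5 kcal/mol for the propyl member and of 5.9 kcal/mol for the cyanomethyl member: the propyl member has the lower barrier, by 2.4 kcal/mol. In a conductor-like polarizable continuum model of acetonitrile the calculation gives 4.4 kcal/mol for the propyl member and 7.1 kcal/mol for the cyanomethyl member; between the two lies a gap of 2.7 kcal/mol, the propyl member being the lower. The barriers move by +0.9 kcal/mol for the propyl member and by +1.2 kcal/mol for the cyanomethyl member between the gas phase and the conductor-like model of acetonitrile; with its sign, as the cyanomethyl member's barrier less the propyl member's, the gap reads +2.4 kcal/mol and then +2.7 kcal/mol: a move of 0.3 kcal/mol. Across 30 counted pairs of 33 reactions in this class, the sizes of the moves have these medians: 0.9 kcal/mol for a barrier, 0.4 kcal/mol for a gap; for eight of ten gaps the move is 0.8 kcal/mol or less; taken over the 16 pairs whose gap is called in the gas phase: the same order in the conductor-like model of acetonitrile in 14, the other order in none, too close to call in 2; the class's count takes in this pair too. Where a further pair of the class comes in, the estimate of the gap in the conductor-like model of acetonitrile is the gap in the gas phase, to within 0.8 kcal/mol in eight cases of ten; the barriers themselves move at least twice as far: 0.9 kcal/mol in the median against 0.4 kcal/mol; the 0.8 kcal/mol comes from the spread of the gaps' moves and says nothing of the error of the continuum model. The gap of this pair moves by 0.3 kcal/mol, which lies within the 0.8 kcal/mol that covers eight cases of ten; and the order stands: the lower barrier is the propyl member's in the gas phase and in the conductor-like model of acetonitrile.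

How often such an estimate holds was counted on some computed cases of the class; for further cases it may hold less often.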